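`C[CH:2]=[N+:6]=[N-:8].CC[CH:9]=[S:7]`

A methyl group and one hydrogen sit on C2 of diazoethane, `C[CH:2]=[N+:6]=[N-:8]`, the carbon end of the diazo unit, whose other end is N8; an ethyl group and one hydrogen sit on C9 of propanethial, `CC[CH:9]=[S:7]`, whose carbon-sulfur double bond is S7-C9. The product side holds one molecule, the dihydrothiadiazole `CC[C@@H]1N=N[C@@H](C)S1`. The step as drawn is `C[CH:2]=[N+:6]=[N-:8].CC[CH:9]=[S:7]>>CC[C@@H:9]1[N:8]=[N:6][C@@H:2](C)[S:7]1`. As drawn, from left to right, this step is a 1,3-dipolar cycloaddition of a diazo compound to a thiocarbonyl group. Two bonds form: C2-S7 joins the diazo carbon to the sulfur, and N8-C9 joins the terminal nitrogen to the thiocarbonyl carbon. These close a ring of five atoms, made up of S7, C2, N6, N8 and C9. S7-C9 drops to a single bond, and C2-N6 drops to a single bond. N6 carries a formal positive charge and N8 a formal negative charge on the reactant side; the product has no formal charges. In the product, C2 and C9 are stereocentres, each drawn with a defined configuration. Both reaction energies are taken between the separate, relaxed molecules of the two sides, the reactant side's energy being taken off the product side's; everything here is at B3LYP-D3(BJ)/def2-SVP in the gas phase, the geometries and harmonic frequencies too; the class is one in which two molecules become one. For this step the calculation gives a reaction energy of -36.5 kcal/mol in electronic energy and of -32.0 kcal/mol with zero-point energy: its correction is +4.5 kcal/mol. The correction is a change in zero-point energy, the energy that every vibration keeps even at absolute zero: two molecules end as one, so free motion has turned into further vibrations, and the product side holds more zero-point energy. Whatever the class, over 22,029 computed steps in which two molecules become one, the largest with 28 non-hydrogen atoms, the correction has a median of +4.5 kcal/mol, and four in five lie between +3.4 kcal/mol and +5.6 kcal/mol; for a similar step of a class not counted here: add 4.5 kcal/mol to its electronic reaction energy; margin 1.1 kcal/mol. That margin comes from the classes counted, most of them cycloadditions, and holds less often outside them. In this class by itself 71 steps are counted: a median correction of +4.0 kcal/mol, with four in five from +3.4 kcal/mol to +4.7 kcal/mol; this step lies inside that range. On a further step of the class the estimate of the reaction energy with zero-point energy is its electronic reaction energy plus 4.0 kcal/mol, give or take 0.7 kcal/mol, as far as that range reaches from the median; the margins told here describe the correction's spread, not the reaction energy's accuracy. On this step the rule by the count of molecules gives -32.0 kcal/mol, which is the computed value to the tenth. The class's rule on this step: -36.5 kcal/mol plus 4.0 kcal/mol gives -32.5 kcal/mol, 0.5 kcal/mol from the computed -32.0 kcal/mol, inside the class's margin of 0.7 kcal/mol; on this step the rule by the count of molecules is the closer of the two.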